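The bonds to be made and broken all stand in the drawn reaction, labels included: `[NH:8]=[CH2:5].[H]/N=N/[CH:9]([C:7]#C)[NH2:4]>>[H]/N=N/[CH:9]=[N:4]/[H].C#[C:7][CH2:5][NH2:8]`. Sorted by what happens to the bonds, this step stands with steps that start from two molecules, from a public data set, recomputed at one level, in which likewise a carbon-carbon bond forms, a hydrogen-nitrogen bond forms, a carbon-carbon bond breaks, a hydrogen-nitrogen bond breaks, a carbon-nitrogen single bond becomes a double bond and a carbon-nitrogen double bond becomes a single bond. In the steps of one class the same bonds change and the same ones share an atom; the members have at most 10 non-hydrogen atoms.

C5-C7 and N8-H4 have to be made, and C7-C9 and H4-N4 have to be broken. One molecule is an imine: C5 is a methylene end, double-bonded to N8, and N8 bears one hydrogen. The other is an open-chain amine built round C9, a carbon with four different neighbours: one hydrogen, an amino group on N4, an ethynyl group joined through C7, and a diazenyl group, a nitrogen-nitrogen double bond with a hydrogen at its outer end. H4 is one of the two hydrogens on N4. The C7-C9 bond that is lost ties the ethynyl group to C9, and the new C5-C7 bond ties that group to the methylene end of the imine. C9-N4 rises to a double bond, and C5-N8 drops to a single bond. At the saddle point the reacting atoms form a ring of six atoms. New in the products are an imine whose N4 bears one hydrogen and an amine whose C5 bears two hydrogens and the ethynyl group, with H4 as one of two hydrogens on N8.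

Measured from the separated molecules, the two barriers share one level, B3LYP-D3(BJ)/def2-SVP in the gas phase, which also gave geometries and harmonic frequencies; in this class two molecules meet at the saddle point. At absolute zero the vibrations still hold energy, the zero-point energy; its change up to the saddle point corrects the electronic barrier. This step has an electronic barrier of 40.1 kcal/mol; with zero-point energy it stands at 39.1 kcal/mol: a correction of -1.0 kcal/mol. 91 steps counted for the class: a median correction of -1.6 kcal/mol, four in five between -3.0 kcal/mol and -0.1 kcal/mol; this step's correction lies inside that range. The rule to carry over: electronic barrier less 1.6 kcal/mol gives the barrier with zero-point energy, within 1.5 kcal/mol for at least four in five counted steps. The rule's answer for this step is 38.5 kcal/mol, the calculated barrier 39.1 kcal/mol; they part by 0.6 kcal/mol: inside the margin. This step's electronic barrier is better taken from ωB97M-V/def2-TZVP, which on the same geometries gives 54.0 kcal/mol.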